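How high is the barrier for this ring? Start with the drawing: `[CH2:8]1[N:2]([CH2:5][CH2:7][CH2:1][C@@H:9]1[NH:3]c1ncnc2ccc(-c3cc(c(OC)nc3)C#N)cc21)[C:4](C1CCOCC1)=[O:6]`. The moving part is the ring C9-C8-N2-C5-C7-C1, closed by the bond between C1 and C9. N2 carries an acyl group, with C4 double-bonded to O6 and joined to a tetrahydropyran ring. C9 carries N3, which links the ring to a fused aromatic system bearing a pyridine with methoxy and nitrile groups. No bond forms or breaks: this is a piperidine ring passing out of its chair. The chair is the one in which N3 on C9 is axial. Whether this chair is the lower of the two was not computed. From the chair the ring moves to a twist-boat. The origin of the energies and geometries is a neural network potential named OrbMol v2.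

The forecaster started from N2: with an acyl group attached, that nitrogen was taken to be almost planar and to share its lone pair with C4-O6, which flattened the ring there, removed some torsional strain and made the chair look slightly easier to distort than in cyclohexane. The axial amino group on C9 was judged to cost some strain through contact with the axial hydrogen on C7, and the twist-boat was thought to relieve that crowding, which pointed to a smaller energy rise than usual. Pulling the other way, the hydrogen on N3 was pictured leaning toward O6 in the gas phase if the carbonyl pointed toward C8, a contact that would steady the start and that the twist might stretch without wholly losing. The fused aromatic group and the tetrahydropyran were left to ride along, away from the ring. The amide plane was held rigid, and its contacts with the hydrogens on C8 and C5 were expected to change little, neither carbon being substituted. Weighing all this, the forecaster settled on a barrier a little below the cyclohexane figure and an end well short of the usual climb.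

The scale is gas-phase electronic energy, from the first minimum, except where stated. The calculation returns a barrier of 10.0 kcal/mol in electronic energy and a barrier of 10.0 kcal/mol in free energy at 298 K, Grimme's treatment of low modes. One starting conformer lies behind the barrier. On the barrier in electronic energy the forecaster said 9.5 kcal/mol, which is 0.5 kcal/mol too low. The step ends 4.4 kcal/mol above its start in electronic energy. In free energy at 298 K the end lies at 4.2 kcal/mol against the start. On end minus start in electronic energy the forecaster gave 4.0 kcal/mol, which is 0.4 kcal/mol too low. The end state sits behind a return barrier of 5.6 kcal/mol in electronic energy. The potential aims to copy ωB97M-V in def2-TZVPD. Next come the ring's shape and the geometry at N2 along the path. In the chair the total pucker of the ring is 0.57 Å, at the top 0.57 Å, in the twist-boat 0.78 Å. The sum of the three bond angles at N2 is about 355° in the chair, 359° at the top and about 355° in the twist-boat. The departure from flat about N2-C4 is about 15° at the top. Other ways out of this chair, and the other chair, were not computed.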